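A first thought on seeing `CC/[C:4](=[N:3]\C(F)(F)F)[N:2](C)[C:7](C)=O>>CC/[C:4]([N:3](C(F)(F)F)[C:7](C)=O)=[N:2]\C` goes to the two nitrogens and their substituents. N2 carries a methyl group and the acetyl group, while N3 carries a trifluoromethyl group. The step drawn here, read from left to right, is a 1,3-shift of an acyl group between the two nitrogens of an amidine. C7 is bonded to N2 on the left side and to N3 on the right side, so C7-N3 forms and C7-N2 breaks in the same step. C4, which bears the ethyl group, stays bonded to both nitrogens. C4-N3 drops to a single bond and N2-C4 rises to a double bond.

The forecaster pictured a transition state with C7 bridged between N2 and N3. The forecaster reasoned that the methyl group would make N2 a good donor. It expected amide-type conjugation to stabilise the acetyl group on N2 in the reactant. It reasoned that the trifluoromethyl group would pull electron density from N3 and weaken the lone pair of N3 as a nucleophile. It expected the amide formed at N3 to be less stabilised, and it concluded that the product would lie above the reactant. The forecaster argued that a poor nucleophile at the migration terminus would raise the barrier. That barrier was expected to exceed the one a symmetric shift between two alkyl nitrogens might show. The forecaster reasoned that the transition state should be shifted toward the product because the product would be the less stable side. It expected C7-N3 to be somewhat more advanced than C7-N2. It also expected both partial bonds to be long, with the breaking C7-N2 slightly longer than the forming C7-N3. It concluded that the transition state would be late.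

Here the level is M06-2X/def2-TZVP//B3LYP-D3(BJ)/def2-SVP in the gas phase, energies are told in electronic energy and a barrier is measured from the reactant at its lowest located minimum, save where something else is named. The calculation places the two ends of the step at a reaction energy of 10.1 kcal/mol between the reactant and the product, each at its lowest located minimum, in electronic energy at M06-2X/def2-TZVP//B3LYP-D3(BJ)/def2-SVP in the gas phase. The path has a single stage. The crest of that computed path comes at a barrier of 34.7 kcal/mol above the reactant at its lowest located minimum, in electronic energy at M06-2X/def2-TZVP//B3LYP-D3(BJ)/def2-SVP in the gas phase. The blind forecast of 32.0 kcal/mol for the barrier in electronic energy above the reactant at its lowest located minimum at M06-2X/def2-TZVP//B3LYP-D3(BJ)/def2-SVP in the gas phase proved 2.7 kcal/mol too low.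

The geometry of the crest comes next, beginning with the bond that is lost. The optimised reactant has C7-N2 at 1.43 Å at the reactant end of the path. The saddle point has C7-N2 at 1.84 Å at the transition state. The forecast of 1.97 Å for C7-N2 proved 0.13 Å too long, which counts as a hit. On the side of N3, the optimised product has C7-N3 at 1.49 Å at the product end of the path. The saddle point has C7-N3 at 1.78 Å at the transition state. The forecast of 1.88 Å for C7-N3 proved 0.10 Å too long, which counts as a hit. Side by side, C7-N3 at the transition state, 1.78 Å, is shorter than C7-N2, 1.84 Å.

Charges are IAO charges and bond orders are Wiberg bond orders in the IAO basis, at B3LYP-D3(BJ)/def2-SVP. The two bonds to C7 appear at the saddle point as C7-N3 with a bond order of 0.53 at the transition state and C7-N2 with a bond order of 0.47. The amidine unit between the nitrogens has N2-C4 with a bond order of 1.59 and C4-N3 with a bond order of 1.24. The three atoms around the moving group can be followed through their charges, each taken at the reactant end and then at the saddle point. The carbon in transit carries 0.44 e on C7 at the reactant end of the path and 0.47 e on C7 at the transition state. The nitrogen it leaves carries -0.16 e on N2 at the reactant end of the path and -0.22 e on N2 at the transition state. The nitrogen it reaches carries -0.40 e on N3 at the reactant end of the path and -0.34 e on N3 at the transition state.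

How far has each bond to C7 come at the crest? C7-N3 stands at 61% of its change in bond order, and C7-N2 stands at 57% of its change in bond order. Along the path C7-N3 and C7-N2 change together. C7-N3 and C7-N2 are about equally far along at the transition state. The two forming and breaking bonds have made 59% of their change in bond order on average at the transition state. The blind forecast that the transition state would be late does not hold: this is a central transition state.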